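Let us begin with what the two paths share. On the board we have the azide `Clc1cccc([N:2]=[N+:5]=[N-:9])c1` and the alkyne `FC(F)C[C:4]#[CH:7]`, and both paths start from this one pair. The azide chain runs N2, N5, N9. N2 carries the chlorophenyl ring, N5 stands in the middle with a formal positive charge, and N9 is the terminal nitrogen with a formal negative charge. In the alkyne, C4 carries the difluoroethyl group and C7 carries the hydrogen.

Each path joins the two ends of the azide chain to the two alkyne carbons. Two bonds form on each path, none breaks, and N5 stays bonded to both of its neighbours. The chlorophenyl ring and the difluoroethyl group come through untouched. Both products contain a ring of five atoms, three nitrogens and two carbons.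

The fork lies in which carbon meets which nitrogen. One path, substituted carbon at substituted nitrogen, is drawn as `Clc1cccc([N:2]=[N+:5]=[N-:9])c1.FC(F)C[C:4]#[CH:7]>>FC(F)C[c:4]1[n:2](-c2cccc(Cl)c2)[n:5][n:9][cH:7]1`. Here N2-C4 forms and N9-C7 forms, and the ring carbon with the difluoroethyl group stands next to the nitrogen with the chlorophenyl ring. The other path, substituted carbon at terminal nitrogen, is drawn as `Clc1cccc([N:2]=[N+:5]=[N-:9])c1.FC(F)C[C:4]#[CH:7]>>FC(F)C[c:4]1[n:9][n:5][n:2](-c2cccc(Cl)c2)[cH:7]1`. Here N2-C7 forms and N9-C4 forms, and the ring carbon with the difluoroethyl group stands next to N9.

That leaves us with open questions. How far have the new bonds come on each path when the top of the climb is reached? How high is each barrier? And what, if anything, tells the two saddle points apart? One convention goes on the board now: bond orders are Wiberg bond orders in the IAO basis and charges are IAO charges, at B3LYP-D3(BJ)/def2-SVP.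

We follow the azide and the alkyne up to the saddle point, where the reacting atoms form a ring of five atoms. The optimised structure has N2-C4 at 2.25 Å and N9-C7 at 2.09 Å at the transition state of the substituted carbon at substituted nitrogen path. Turning to the other pairing of the atoms, we find N2-C7 at 2.20 Å and N9-C4 at 2.16 Å at the transition state of the substituted carbon at terminal nitrogen path.

Now for the heights, and with them one more convention: energies are given in electronic energy at ωB97M-V/def2-TZVP//B3LYP-D3(BJ)/def2-SVP in the gas phase and a barrier is counted from the separated molecules, unless something else is named. Set side by side, the barrier in electronic energy above the separated molecules at ωB97M-V/def2-TZVP//B3LYP-D3(BJ)/def2-SVP in the gas phase on the substituted carbon at substituted nitrogen path, 19.7 kcal/mol, and that on the substituted carbon at terminal nitrogen path, 19.9 kcal/mol, are about the same. Written as a gap, the barrier in electronic energy above the separated molecules at ωB97M-V/def2-TZVP//B3LYP-D3(BJ)/def2-SVP in the gas phase of the substituted carbon at terminal nitrogen path and that of the substituted carbon at substituted nitrogen path lie 0.2 kcal/mol apart, which counts as about the same. The substituted carbon at substituted nitrogen path and the substituted carbon at terminal nitrogen path lie too close to name a winner.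

What sets the two transition states apart? We take one question at a time, and the distances come up again. N2-C4 at the transition state of the substituted carbon at substituted nitrogen path, 2.25 Å, is longer than N9-C7, 2.09 Å. And with the carbons swapped? N9-C4 at the transition state of the substituted carbon at terminal nitrogen path, 2.16 Å, is shorter than N2-C7, 2.20 Å, and at the transition state of the substituted carbon at terminal nitrogen path, N9-C4 and N2-C7 are about equally far along.

Where do the two saddle points stand along their paths? The transition state is early in both paths.

Then the charges. N9 carries the formal negative charge in the drawn azide, and each path brings it to a different alkyne carbon. The charge on N9 at the transition state of the substituted carbon at terminal nitrogen path, -0.16 e, is more negative than that at the transition state of the substituted carbon at substituted nitrogen path, -0.12 e. On the alkyne side of the ring we write down 0.00 e on C4 at the transition state of the substituted carbon at substituted nitrogen path and -0.21 e on C7. Beside them go -0.17 e on C7 at the transition state of the substituted carbon at terminal nitrogen path and -0.03 e on C4.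

What about the far end of each path, the two ring products? The reaction energy in electronic energy between the separate, relaxed molecules of the two sides at ωB97M-V/def2-TZVP//B3LYP-D3(BJ)/def2-SVP in the gas phase on the substituted carbon at substituted nitrogen path, -70.7 kcal/mol, is higher than that on the substituted carbon at terminal nitrogen path, -73.0 kcal/mol.

One further pair of barriers goes on the board, and we leave it for everyone here to weigh: the barrier in electronic energy above the separated molecules at B3LYP-D3(BJ)/def2-SVP in the gas phase on the substituted carbon at substituted nitrogen path, 13.7 kcal/mol, and that on the substituted carbon at terminal nitrogen path, 13.7 kcal/mol, are about the same.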